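What could the forecaster see? It had the drawn structures, the two bonds that change, the level and the medium, and no energy or distance from the calculation. The step as drawn is `C[CH2:8][N+:4](C)(C)/C=[C-:3]/N>>C[CH2:8]/[C:3](N)=C\[N:4](C)C`. Reading the labels, C8 is the methylene carbon of the ethyl group on the positively charged N4, and C3 is the negatively charged carbon that carries the amino group. One carbon stands between C3 and N4. C8-C3 forms and C8-N4 breaks, and the ethyl group passes from N4 to C3.

Three things have to be known: how high the climb is, how long the two bonds are at the saddle point, and where on the path that saddle point lies. The forecaster reasoned that C3 would attack C8 and that N4 would leave, as a substitution at a saturated carbon. It thought the short link between C3 and N4 would force a pinched ring around C8. The forecaster judged that this front-side-like motion would cost extra energy. It expected a high-energy reactant and a neutral, conjugated product, so the step should run strongly downhill with an excellent leaving group. The forecaster concluded that the barrier would come from a balance of that geometric penalty against that drive. It reasoned that the geometry would keep both partial bonds long at once, and that the saddle point would therefore be central.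

Now the test. Is there one saddle point between the two ends, or are there more? The calculation answers that the path has a single stage. Its saddle point carries a single imaginary frequency of 470i cm-1. Before any height can be stated, its terms need fixing: unless something else is named, an energy here is an electronic energy at M06-2X/def2-TZVP on geometries from B3LYP-D3(BJ)/def2-SVP in the gas phase, and a barrier is counted from the minimum at the reactant end of the path. What does the whole step come to? The calculation sets it at a -59.1 kcal/mol reaction energy in electronic energy between the minima at the two ends of the path at M06-2X/def2-TZVP//B3LYP-D3(BJ)/def2-SVP in the gas phase. And how high is the climb on the way? The calculation gives a 42.4 kcal/mol barrier in electronic energy above the minimum at the reactant end of the path at M06-2X/def2-TZVP//B3LYP-D3(BJ)/def2-SVP in the gas phase. The blind forecast of 27.0 kcal/mol for the barrier in electronic energy above the minimum at the reactant end of the path at M06-2X/def2-TZVP//B3LYP-D3(BJ)/def2-SVP in the gas phase came out 15.4 kcal/mol too low.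

Next comes the bond that breaks. The optimised structures have a C8-N4 distance of 1.52 Å at the reactant end of the path and a C8-N4 distance of 2.09 Å at the transition state. The forecast of 2.05 Å for C8-N4 came out 0.04 Å too short, which counts as a hit. What of the bond that forms? Here the computed geometry has a C8-C3 distance of 1.51 Å at the product end of the path and a C8-C3 distance of 2.40 Å at the transition state. The forecast of 2.25 Å for C8-C3 came out 0.15 Å too short, which counts as a hit.

The remaining question is where on the path the saddle point lies, and answering it needs a yardstick: bond orders are Wiberg bond orders in the IAO basis and charges are IAO charges, at B3LYP-D3(BJ)/def2-SVP. What happens at the attacking atom? The calculation sets C3 with a charge of -0.31 e at the reactant end of the path beside C3 with a charge of -0.15 e at the transition state. At the departing nitrogen the pair is N4 with a charge of 0.08 e at the reactant end of the path and N4 with a charge of -0.06 e at the transition state. And the bonds themselves? The optimised saddle point has C8-C3 with a bond order of 0.40 and C8-N4 with a bond order of 0.41. C8-C3 stands at 38% of its change in bond order, and C8-N4 stands at 56% of its change in bond order. On average the two forming and breaking bonds stand at 47% of their change in bond order, with a synchronicity of 0.81 at the transition state. The blind forecast that the transition state would be central holds: the saddle point is central.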